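The forecaster had the drawn structures in front of it, along with the bonds that change, the level and the medium, and it had no number from the calculation. What it could read is what any chemist reads off the page: `CC(C)/[N:2]=[CH:3]/[CH:5]=[CH:4]\[O:6][SiH:9](C)C>>CC(C)[N:2](/[CH:3]=[CH:5]\[CH:4]=[O:6])[SiH:9](C)C`. The step drawn here, read from left to right, is a 1,5-shift of a silyl group from oxygen to nitrogen.

On the left, Si9 sits on O6, and the silicon carries two methyl groups and a hydrogen. N2 carries an isopropyl group and a double bond to C3, C5 is double-bonded to C4, and C4 holds O6 by a single bond. On the right, Si9 sits on N2, and O6 is a carbonyl oxygen on C4. N2-Si9 forms and O6-Si9 breaks. Along the chain, N2-C3 drops to a single bond, C3-C5 rises to a double bond, C5-C4 drops to a single bond and C4-O6 rises to a double bond. The silicon moves between the two ends of a chain of five atoms: N2, C3, C5, C4 and O6. The page does not tell how high the pass is, how long the two bonds at silicon are at the top, or where along the way the top lies.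

The forecaster reasoned that the step would swap the silicon-oxygen bond for a weaker silicon-nitrogen bond. It reasoned that the carbonyl conjugated with the nitrogen would recover much of that loss. It pictured the silicon between the two heteroatoms with both partial bonds long, and it concluded that the transition state would be central. The forecaster guessed a barrier from the ring that the moving silicon would pass through, and it guessed a length for each of the two partial bonds.

Now to the calculation. One convention covers its energies: barriers are counted from the reactant at its lowest located minimum; unless something else is named they are given in electronic energy, in the gas phase, at PBE0-D3(BJ)/def2-SVP//B3LYP-D3(BJ)/def2-SVP. How high is the pass the silicon has to cross? The calculation gives a barrier in electronic energy above the reactant at its lowest located minimum at PBE0-D3(BJ)/def2-SVP//B3LYP-D3(BJ)/def2-SVP in the gas phase that comes to 0.9 kcal/mol. The blind forecast of 27.0 kcal/mol for the barrier in electronic energy above the reactant at its lowest located minimum at PBE0-D3(BJ)/def2-SVP//B3LYP-D3(BJ)/def2-SVP in the gas phase was 26.1 kcal/mol too high. For the whole step from left to right, the computed figure is a -3.1 kcal/mol reaction energy in electronic energy between the separate, relaxed molecules of the two sides at PBE0-D3(BJ)/def2-SVP//B3LYP-D3(BJ)/def2-SVP in the gas phase.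

Next come the two bonds at silicon, starting with the one being given up. The silicon leaves from O6-Si9 at 1.72 Å at the reactant end of the path and reaches O6-Si9 at 1.85 Å at the transition state. On that bond, the forecast of 2.00 Å for O6-Si9 was 0.15 Å too long, which counts as a hit. For the arriving nitrogen the target is N2-Si9 at 1.83 Å at the product end of the path, against N2-Si9 at 2.05 Å at the transition state. The forecast of 2.15 Å for N2-Si9 was 0.10 Å too long, which counts as a hit.

The next measure needs a definition: by bond order is meant the Wiberg bond order in the IAO basis, by charge the IAO charge, at B3LYP-D3(BJ)/def2-SVP. The two bonds at silicon come out as N2-Si9 with a bond order of 0.49 at the transition state and O6-Si9 with a bond order of 0.51. The two chain bonds drawn double on the right show C3-C5 with a bond order of 1.26 and C4-O6 with a bond order of 1.33. The two drawn double on the left show N2-C3 with a bond order of 1.62 and C5-C4 with a bond order of 1.50.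

The charges are worth reading atom by atom, each beside its own start. Si9 goes from 1.14 e on Si9 at the reactant end of the path to 1.08 e on Si9 at the transition state. O6 goes from -0.53 e on O6 at the reactant end of the path to -0.49 e on O6 at the transition state. N2 goes from -0.29 e on N2 at the reactant end of the path to -0.28 e on N2 at the transition state.

How far has each bond come? N2-Si9 has covered 59% of the way to its product bond order, and O6-Si9 has covered 33% of the way to its product bond order. The two forming and breaking bonds have made 46% of their change in bond order on average, with a synchronicity of 0.71 at the transition state. N2-Si9 is further along than O6-Si9 at the transition state. As for the look of the transition state, the blind forecast that the transition state would be central holds: the transition state is central. On the same geometries the more reliable ωB97M-V/def2-TZVP gives this step a barrier of 5.6 kcal/mol and a reaction energy of +2.1 kcal/mol. In electronic energy the step is therefore uphill, not downhill.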